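The ring of atoms in which the bonds change is a ring of four at the saddle point of `C#[C:1][CH2:4][CH:8](O)[OH:5]>>O[CH:8]=[CH2:4].C#[C:1][OH:5]`: C1, C4, C8 and O5. The steps classed with this one are steps that start from one molecule, taken from two public data sets and computed anew; they share one pattern of bonds with it: a carbon-oxygen bond forms, a carbon-carbon bond breaks, a carbon-oxygen bond breaks and a carbon-carbon single bond becomes a double bond. Of a structure only the changing bonds, and which of them have an atom in common, decide on membership; 10 non-hydrogen atoms is the largest member's size.

What is the starting molecule? It is `C#[C:1][CH2:4][CH:8](O)[OH:5]`, a diol that also carries a terminal alkyne, and C1, C4, C8 and O5 stand in it as an open chain. C1 is the inner carbon of the alkyne: it holds a triple bond to the end carbon, which bears one hydrogen, and a single bond to C4. C4 is a methylene group between C1 and C8. C8 bears one hydrogen and two hydroxyl groups, and O5 is the oxygen of one of these, with its own hydrogen.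

Which bonds change? O5-C1 forms, joining that hydroxyl oxygen to the inner alkyne carbon. C4-C1 breaks, parting the alkyne from the methylene group. C8-O5 breaks, taking the oxygen off the diol carbon. C8-C4 rises to a double bond.

What comes out? Two molecules. In ethenol, `[CH2:4]=[CH:8]O`, the double bond has C4 as its methylene end and C8 with the second hydroxyl group and one hydrogen. In ethynol, `C#[C:1][OH:5]`, C1 now bears the hydroxyl group of O5.

One level throughout, B3LYP-D3(BJ)/def2-SVP, gas phase, geometries and harmonic frequencies included; in this class one molecule passes through the saddle point; each barrier is taken from the minimum at the reactant end of the path. Zero-point energy is what a molecule's vibrations keep at absolute zero; a barrier takes in its change from starting point to saddle point. -2.4 kcal/mol: that is the correction of this step, whose barrier is 78.8 kcal/mol in electronic energy and 76.4 kcal/mol with zero-point energy. 325 steps of the class are counted: their median correction is -3.1 kcal/mol, and four of five run from -4.3 kcal/mol to -2.0 kcal/mol; this step's correction lies inside that range. To estimate a further step of this class, take 3.1 kcal/mol off its electronic barrier and expect to be within 1.2 kcal/mol, as for at least four in five counted steps. Checked on this step itself: 75.7 kcal/mol from the rule, 76.4 kcal/mol from the calculation, a distance of 0.7 kcal/mol, inside the margin.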